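What can be settled from the drawings alone? The hydrogen member is `C[N+:7](=[CH2:4])[CH2-:9].CC(=O)N[CH:6]=[CH2:8]>>CC(=O)N[C@H:6]1[CH2:9][N:7](C)[CH2:4][CH2:8]1`. N7 stands between C4 and C9 in the dipole, C6 carries the acetamido group, and C8 is the unsubstituted end of the alkene. C4-C8 and C9-C6 are the two bonds that form. The product `CC(=O)N[C@@H]1CCN(C)C1` holds a five-membered ring with nitrogen in it. The acetyl member is `CC(=O)/[CH:4]=[N+:7](\C)[CH2-:9].CC(=O)N[CH:6]=[CH2:8]>>CC(=O)N[C@@H:6]1[CH2:9][N:7](C)[C@@H:4](C(C)=O)[CH2:8]1`. The one change is an acetyl group in place of a hydrogen on C4, an atom that gains a bond in this step. The alkene in both members is `C=CNC(C)=O`.

From the structures alone, what would one expect? The forecaster reasoned that the carbonyl would pull density from C4 and would make that end electrophilic, which is probably mistaken, since in the usual picture the acetyl group makes C4 the enolate-like, nucleophilic end and leaves C9 the electrophilic one. It expected C8 to be the nucleophilic end of the alkene, pushed by the amide nitrogen. The forecaster judged that this supposed polar match would outweigh the loss of conjugation between the acetyl group and the dipole. The forecaster concluded that the acetyl member should have the lower barrier, and it guessed a size for the gap.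

Unless the sentence names something else, read every energy as electronic energy at ωB97M-V/def2-TZVP on geometries from B3LYP-D3(BJ)/def2-SVP in the gas phase and every barrier as measured from the separated molecules. The blind forecast that the acetyl member would have the lower barrier does not hold: the barrier in electronic energy above the separated molecules at ωB97M-V/def2-TZVP//B3LYP-D3(BJ)/def2-SVP in the gas phase for the acetyl member, 4.9 kcal/mol, is higher than that for the hydrogen member, 1.4 kcal/mol. On the size of the gap, the blind forecast of 2.0 kcal/mol for the gap by which the acetyl member would lie below the other, both barriers taken in electronic energy above the separated molecules at ωB97M-V/def2-TZVP//B3LYP-D3(BJ)/def2-SVP in the gas phase, came out 5.5 kcal/mol too large. Set side by side, the barrier in electronic energy above the separated molecules at ωB97M-V/def2-TZVP//B3LYP-D3(BJ)/def2-SVP in the gas phase of the acetyl member lies 3.5 kcal/mol above that of the hydrogen member. The level used for the geometries has its own figures: the barrier in electronic energy above the separated molecules at B3LYP-D3(BJ)/def2-SVP in the gas phase for the acetyl member, 2.3 kcal/mol, is higher than that for the hydrogen member, -2.0 kcal/mol.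

A barrier alone leaves open what happens to each bond on the way up, and a sceptic will want that before anything else. The terms need fixing first: by bond order is meant the Wiberg bond order in the IAO basis, by charge the IAO charge, at B3LYP-D3(BJ)/def2-SVP. The acetyl group stands on C4, and C4 forms its new bond to C8. Does that bond, or the alkene it reaches, differ between the two members? The two members are about the same in the share of its change in bond order that C4-C8 has made, the charge on C8 and the charge on C6, all at the transition state. What of C9-C6, the other new bond, two bonds away from C4 along the dipole? In the calculation, the share of its change in bond order that C9-C6 has made at the transition state of the hydrogen member, 25%, is smaller than that at the transition state of the acetyl member, 37%. What charge does each end of the dipole carry at this point? The charge on C4 at the transition state of the hydrogen member, -0.27 e, is more negative than that at the transition state of the acetyl member, -0.16 e. At the other end, the charge on C9 at the transition state of the hydrogen member, -0.34 e, is more negative than that at the transition state of the acetyl member, -0.20 e. How far along the path do the two saddle points stand? The transition state is early in both members. Where does each step end? The reaction energy in electronic energy between the separate, relaxed molecules of the two sides at ωB97M-V/def2-TZVP//B3LYP-D3(BJ)/def2-SVP in the gas phase for the hydrogen member, -72.4 kcal/mol, is lower than that for the acetyl member, -57.6 kcal/mol.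

Does the barrier go along with how far C9-C6 has come at the transition state?

In this pair the lower barrier in electronic energy above the separated molecules at ωB97M-V/def2-TZVP//B3LYP-D3(BJ)/def2-SVP in the gas phase goes with the smaller share of its change in bond order that C9-C6 has made at the transition state.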